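On seeing the two structures, the forecaster thought of a ring closure in which a three-atom unit adds across an alkene. To fix the names: partner A is `[CH2:7]=[N+:5](C)[N-:9]C(=O)OC`, which bears N5, C7 and N9, and partner B is `[CH2:3]=[CH:2][Se]C`, which bears C2 and C3. As drawn, N5 carries a formal positive charge, a methyl group and the methylene end C7. N9 carries the formal negative charge and the ester group. In partner B the selenium sits on C2, and C3 is the unsubstituted end of the double bond. In going to the product `COC(=O)[N:9]1[C@H:2]([Se]C)[CH2:3][CH2:7][N:5]1C`, C7-C3 forms and N9-C2 forms. The product is a five-membered ring with the selenium-bearing carbon next to the nitrogen that holds the ester group.

The forecaster reasoned that the ester group would spread the negative charge of N9 into the carbonyl. It reasoned that the selenium lone pair would push electron density onto C3. The forecaster expected C3 to attack C7 as nucleophile on electrophile, and it expected the carbon-carbon contact to be the tighter of the two at the saddle point. The nitrogen-carbon contact should stay longer, the forecaster argued, because selenium could support positive character on C2 and because N9 would be a weaker nucleophile. For the energy, the forecaster judged that additions of this kind to such an alkene should be easy, and it expected the climb out of the complex to include the loss of the complex's own stabilisation. With one contact partly made and the other still long, the forecaster pictured a saddle point in the middle of the path.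

Now the computed geometry, which belongs to an endo transition state; the path runs in one stage. For the carbon-carbon contact, the optimised saddle point has C7-C3 at 2.20 Å at the transition state. The forecast of 2.15 Å for C7-C3 came out 0.05 Å too short, which counts as a hit. The other contact appears as N9-C2 at 2.43 Å. On this second distance, the forecast of 2.55 Å for N9-C2 came out 0.12 Å too long, which counts as a hit. For reference, the finished ring has C7-C3 at 1.55 Å at the product end of the path and N9-C2 at 1.46 Å.

Next comes the question of what it costs to get there. A word on conventions is needed: the level is ωB97M-V/def2-TZVP//B3LYP-D3(BJ)/def2-SVP in the gas phase and the energies are given in enthalpy, unless something else is named; a barrier is counted from the complex of the two partners. The answer varies with the functional: on the geometries optimised at B3LYP-D3(BJ)/def2-SVP, the saddle point's and those of the minima on both sides, the barrier in enthalpy above the complex of the two partners in the gas phase comes to 7.9 kcal/mol at B3LYP-D3(BJ)/def2-SVP, 11.5 kcal/mol at M06-2X/def2-TZVP, 7.6 kcal/mol at PBE0-D3(BJ)/def2-TZVP, 11.7 kcal/mol at ωB97X-D/def2-TZVP and 10.5 kcal/mol at ωB97M-V/def2-TZVP. The reaction itself comes with a -45.7 kcal/mol reaction energy in enthalpy between the minima at the two ends of the path at ωB97M-V/def2-TZVP//B3LYP-D3(BJ)/def2-SVP in the gas phase. The reference climb is a barrier of 10.5 kcal/mol in enthalpy above the complex of the two partners at ωB97M-V/def2-TZVP//B3LYP-D3(BJ)/def2-SVP in the gas phase. As to that height, the blind forecast of 14.0 kcal/mol for the barrier in enthalpy above the complex of the two partners at ωB97M-V/def2-TZVP//B3LYP-D3(BJ)/def2-SVP in the gas phase came out 3.5 kcal/mol too high.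

What remains is how much bonding is in place at the saddle point. For that, the charges are IAO charges and the bond orders are of Wiberg's kind, in the IAO basis, at B3LYP-D3(BJ)/def2-SVP. In these terms C7-C3 has made 36% of its change in bond order at the transition state, and N9-C2 has made 21% of its change in bond order. Across the pair, the two forming bonds have made 29% of their change in bond order on average. The other two bonds that change appear as C7-N5 with a bond order of 1.40 and C3-C2 with a bond order of 1.57. Regarding the place of the saddle point along the path, the blind forecast that the transition state would be central does not hold: this is an early transition state.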